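What could the forecaster see, and what not? It saw the reactant `C[C:9]12O[C:4]1(C)[C:8](C)(C)[O:2]2`, the product `C[C:9](O[C:4](C)=[C:8](C)C)=[O:2]`, and the list of bonds that change. It saw no energy and no distance from any calculation.

What do the drawn structures say by themselves? In the reactant C9, C4, C8 and O2 make up a ring of four atoms. C9 and C4 are also tied through a second, unlabelled oxygen, which closes a ring of three atoms. C8 carries two methyl groups, while C9 and C4 carry one each. In the product the unlabelled oxygen joins C9 and C4 as before, and both small rings are gone. C9-C4 breaks. C8-O2 breaks. C4-C8 rises to a double bond, and C9-O2 rises to a double bond. The four reacting atoms form a ring of four atoms at the transition state.

How did the forecaster go from there to its guesses? The forecaster reasoned that opening two small fused rings and making two double bonds should release a great deal of energy. It reasoned that a fragmentation with such a driving force should have an early transition state, with both breaking bonds expected to be only somewhat stretched. The forecaster thought that C8, with its two methyl groups, would tolerate developing positive or radical character. It therefore expected C8-O2 to be the longer of the two breaking bonds at the transition state. The forecaster argued that the reactant sits high in energy, and it expected relief to begin as soon as the bonds lengthen. The barrier should accordingly be low for a step that breaks two bonds.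

What has to be known to test this? The geometry comes before anything else. The saddle point shows 1.57 Å for C9-C4 and 2.24 Å for C8-O2 at the transition state.

How far has each bond changed there? A definition is needed for that: by bond order is meant the Wiberg bond order in the IAO basis, by charge the IAO charge, at B3LYP-D3(BJ)/def2-SVP on the data set's geometries. The calculation gives a bond order of 0.70 for C9-C4 at the transition state and a bond order of 0.27 for C8-O2. On the share of change of each: C9-C4 has made 25% of its change in bond order, and C8-O2 has made 70% of its change in bond order. On the two taken as a pair: the two breaking bonds have made 48% of their change in bond order on average. What of the two bonds that become double? For these the calculation gives a bond order of 1.09 for C4-C8 and a bond order of 1.31 for C9-O2. Where does the charge sit? The calculation finds C8 with a charge of 0.28 e and O2 with a charge of -0.61 e.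

How high is the barrier, and by what convention is it counted? On the convention: what follows is electronic energy at B3LYP-D3/TZVP in the gas phase wherever nothing else is named, with each barrier counted from the reactant as the data set optimised it on its own. The saddle point and the energies, at B3LYP-D3/TZVP, come from the RGD1 data set, which assigned the saddle point to this reaction with a trained classifier and reports no path followed from it at a DFT level; ours, on the data set's geometries, are the bond orders and charges, at B3LYP-D3(BJ)/def2-SVP. The data set lists this step in the opposite direction: the side told here as the reactant is the one that it lists as the product, and the barrier told here is counted from the data set's own energies of the saddle point and of that side. For the step as told here the calculation gives a 36.0 kcal/mol barrier in electronic energy at B3LYP-D3/TZVP in the gas phase (above the reactant as the data set optimised it on its own). How do the two sides compare? The calculation gives a reaction energy of -41.2 kcal/mol in electronic energy at B3LYP-D3/TZVP in the gas phase (between the molecules of the two sides, each as the data set optimised it on its own). For the way back it gives a 77.2 kcal/mol reverse barrier in electronic energy at B3LYP-D3/TZVP in the gas phase (above the product as the data set optimised it on its own).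

What became of each item? On the carbon-carbon bond: the blind forecast of 1.80 Å for C9-C4 at the transition state came out 0.23 Å too long. On the carbon-oxygen bond: the forecast of 2.05 Å for C8-O2 came out 0.19 Å too short. On the look of the saddle point: the blind forecast that the transition state would be early does not hold: the saddle point is central. On the barrier: the blind forecast of 27.0 kcal/mol for the barrier in electronic energy at B3LYP-D3/TZVP in the gas phase (above the reactant as the data set optimised it on its own) came out 9.0 kcal/mol too low.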